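A: In the reactant `O=[C:8]1[CH2:5][CH:3]=[CH:2][C@@H:7](Cc2ccccc2)[O:1]1` the ring has six atoms. C7 carries a benzyl group and is bonded to the ring oxygen O1. C8 is the ring's carbonyl carbon, and the methylene C5 stands between C8 and C3. C3 is double-bonded to C2, the neighbour of C7.

B: And what leaves that ring?

A: Carbon dioxide, `O=[C:8]=[O:1]`, departs and the diene `[CH2:5]=[CH:3]/[CH:2]=[CH:7]/Cc1ccccc1` stays behind. C5-C8 and C7-O1 break. C5-C3, C2-C7 and O1-C8 each rise to a double bond, and C3-C2 drops to a single bond.

B: Where were the structures found?

A: The saddle point and the minima on both sides were optimised at B3LYP-D3(BJ)/def2-SVP, in gas phase. Every other level here is a single point on those geometries.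

B: How high is the barrier at the geometry's own level? And how far does the number differ from level to level?

A: Take the convention first: energies are given in electronic energy at B3LYP-D3(BJ)/def2-SVP in the gas phase, unless something else is named, and a barrier is counted from the reactant at its lowest located minimum. The calculation finds a 39.7 kcal/mol barrier in electronic energy above the reactant at its lowest located minimum at B3LYP-D3(BJ)/def2-SVP in the gas phase. Between the two sides it has a 5.8 kcal/mol reaction energy in electronic energy between the separate, relaxed molecules of the two sides at B3LYP-D3(BJ)/def2-SVP in the gas phase.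

B: Now the basis set alone changes. What comes from B3LYP-D3(BJ)/def2-TZVP?

A: This single point returns a 35.7 kcal/mol barrier in electronic energy above the reactant at its lowest located minimum at B3LYP-D3(BJ)/def2-TZVP//B3LYP-D3(BJ)/def2-SVP in the gas phase. For the two sides there is a -1.3 kcal/mol reaction energy in electronic energy between the separate, relaxed molecules of the two sides at B3LYP-D3(BJ)/def2-TZVP//B3LYP-D3(BJ)/def2-SVP in the gas phase. Set against B3LYP-D3(BJ)/def2-SVP, B3LYP-D3(BJ)/def2-TZVP//B3LYP-D3(BJ)/def2-SVP lowers the barrier, counted from the reactant at its lowest located minimum, by 4.0 kcal/mol, both in electronic energy in the gas phase.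

B: Keep that basis set and change the functional. What does M06-2X/def2-TZVP give?

A: Here the calculation arrives at a 46.6 kcal/mol barrier in electronic energy above the reactant at its lowest located minimum at M06-2X/def2-TZVP//B3LYP-D3(BJ)/def2-SVP in the gas phase. Beside it stands a 5.5 kcal/mol reaction energy in electronic energy between the separate, relaxed molecules of the two sides at M06-2X/def2-TZVP//B3LYP-D3(BJ)/def2-SVP in the gas phase. Set against B3LYP-D3(BJ)/def2-SVP, M06-2X/def2-TZVP//B3LYP-D3(BJ)/def2-SVP raises the barrier, counted from the reactant at its lowest located minimum, by 6.9 kcal/mol, both in electronic energy in the gas phase.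

B: And ωB97X-D/def2-SVP, which uses the basis set of the geometry's own level?

A: That single point yields a 47.3 kcal/mol barrier in electronic energy above the reactant at its lowest located minimum at ωB97X-D/def2-SVP//B3LYP-D3(BJ)/def2-SVP in the gas phase. Next to it comes a 9.9 kcal/mol reaction energy in electronic energy between the separate, relaxed molecules of the two sides at ωB97X-D/def2-SVP//B3LYP-D3(BJ)/def2-SVP in the gas phase. Set against B3LYP-D3(BJ)/def2-SVP, ωB97X-D/def2-SVP//B3LYP-D3(BJ)/def2-SVP raises the barrier, counted from the reactant at its lowest located minimum, by 7.7 kcal/mol, both in electronic energy in the gas phase.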